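Start with the groups on the reacting atoms, and read them straight off the drawing: `c1ccc([C:7](=[O:2])[N-:5][N+:8]#[C:4]c2ccoc2)cc1>>c1ccc(-[c:7]2[o:2][c:4](-c3ccoc3)[n:8][n:5]2)cc1`. As drawn, from left to right, this step is a ring closure of an N-acyl nitrile imine to a 1,3,4-oxadiazole.

What do you see around C7 in the reactant? C7 carries a phenyl ring, is double-bonded to O2 and has N5 as its third partner. N5 bears the formal negative charge and is bonded on to N8, which bears the formal positive charge. And at the far end of that chain? N8 is triple-bonded to C4, and C4 carries a furan ring, joined through a ring carbon one atom away from the furan oxygen.

Which atoms have to meet? O2 and C4, the two ends of the chain O2, C7, N5, N8, C4. The bond C4-O2 forms and closes a ring. What happens to the bonds along the chain? C7-O2, a double bond in the reactant, drops to a single bond. N5-C7, a single bond in the reactant, rises to a double bond. C4-N8, triple in the reactant, drops to a double bond.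

What do you have on the right of the arrow? A five-membered ring with one oxygen and two nitrogens, in which O2 lies between C7 and C4, and N5 and N8 are neighbours. The product carries no formal charge on any atom.

Barriers are heights above the reactant at its lowest located minimum; a solvent model enters by single points alone, on the geometries optimised in the gas phase; one level serves throughout, B3LYP-D3(BJ)/def2-SVP, and the energies are electronic. From the gas phase to a conductor-like polarizable continuum model of toluene this step's barrier goes from 6.6 kcal/mol to 7.0 kcal/mol, and the shift is +0.4 kcal/mol. Across the 134 steps counted in this class, the same change of medium shifts the barrier by +0.8 kcal/mol in the median, and by +0.3 kcal/mol to +1.0 kcal/mol in eight of ten; this step belongs to those counted and lies within that span. When a further step of the class is taken up, the barrier in the conductor-like model of toluene is estimated as the one in the gas phase plus 0.8 kcal/mol, the margin being 0.5 kcal/mol (so far does the span reach from its median); no error of a continuum model is in that margin, only the spread of the shift; with 0.5 kcal/mol of margin on 0.8 kcal/mol, eight cases of ten share the sign of the shift, while its size runs from +0.3 kcal/mol to +1.0 kcal/mol. On the present step 6.6 kcal/mol plus 0.8 kcal/mol comes out at 7.4 kcal/mol; computed in the conductor-like model of toluene, the barrier is 7.0 kcal/mol; the gap, 0.4 kcal/mol, lies inside the margin; the barrier in the gas phase, left as it is, lies just as far from the value computed in the conductor-like model of toluene, 0.4 kcal/mol.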